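Start with the bonds you have to make and break: in `C/[N:5]=[C:3](C)/[N:8]=[CH:6]/C>>C[N:5]1[CH:6](C)[N:8]=[C:3]1C`, C6-N5 has to be made, and C6-N8, C3-N8 and C3-N5 each have to change their order. By its class are meant the steps of two public data sets, computed anew, that share its pattern of bonds formed, broken and changed in order between the same elements.

What are you looking at on the left? The reactant is an open chain of four heavy atoms in a row, N5, C3, N8 and C6, with a methyl group or a hydrogen on each atom of the chain except N8. It carries one double bond between N5 and C3 and another between N8 and C6, and the single bond C3-N8 joins the two.

What sits on each reacting atom? N5 bears a methyl group. C3 bears a methyl group and has no hydrogen. N8 bears nothing beyond its two chain neighbours, C3 and C6. C6 bears one hydrogen and one methyl group.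

And what has to be broken? As drawn, nothing breaks outright: one bond forms and three change their order. C6-N5 forms between the two ends of the chain. C6-N8 drops to a single bond. C3-N8 rises to a double bond. C3-N5 drops to a single bond.

What is new in the product? It holds a ring of four atoms, closed by the new bond from N5 to C6. N5 now bears three single bonds, and C6 now bears four.

At the saddle point, the reacting atoms form a ring of four atoms.

Barriers from the minimum at the reactant end of the path, in electronic energy, in the gas phase, on geometries optimised at B3LYP-D3(BJ)/def2-SVP.

The barrier of this step: 31.8 kcal/mol at B3LYP/def2-SVP; 31.8 kcal/mol at B3LYP-D3(BJ)/def2-SVP; the move, 0.0 kcal/mol.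

Among the 33 steps of its class computed alike the median move is -0.2 kcal/mol; between -0.5 kcal/mol and +0.1 kcal/mol lie eight of ten: this step lies inside that span.

The class's median move, -0.2 kcal/mol, is small: what counts on a next step of this class computed alike is the allowance: the barrier at B3LYP/def2-SVP with the median added came within 0.3 kcal/mol of the barrier at B3LYP-D3(BJ)/def2-SVP in eight of ten or more of these steps.

For this step too the sum came within the allowance: 31.6 kcal/mol, 0.2 kcal/mol from its barrier at B3LYP-D3(BJ)/def2-SVP; with nothing added the two barriers lie 0.0 kcal/mol apart; this step is itself among the 33 steps counted.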